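`O[CH2:4][CH2:8][O:7][CH2:3][CH3:9]`

Four bonds carry this step: C4-H9 forms, while C9-H9, C3-O7 and C8-C4 break. The whole change reads `O[CH2:4][CH2:8][O:7][CH2:3][CH3:9]>>[CH2:9]=[CH2:3].O[CH3:4].[O:7]=[CH2:8]`. The reactant `[CH3:9][CH2:3][O:7][CH2:8][CH2:4]O` is an ethyl ether of a two-carbon alcohol. H9 sits on the methyl carbon C9, C9 is bonded to C3, C3 to the ether oxygen O7, O7 to C8, and C8 to C4, which bears the hydroxyl group. Counting H9, C9, C3, O7, C8 and C4 gives six atoms, so the reacting atoms close a ring of six when H9 reaches C4. The drawn products are `[CH2:9]=[CH2:3]`, `CO` and `[CH2:8]=[O:7]`; C9-C3 rises to a double bond and O7-C8 rises to a double bond.

What has to be known next? How stretched is each of the four bonds at the saddle point? The calculation gives 1.67 Å for C4-H9 and 1.25 Å for C9-H9 and 2.23 Å for C3-O7 and 2.35 Å for C8-C4 at the transition state. For scale, the two heavy-atom bonds are needed as they stand beforehand, and the calculation gives C3-O7 at 1.42 Å in the reactant as the data set optimised it and C8-C4 at 1.52 Å.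

Lengths of different kinds of bond are awkward to weigh against each other. A common measure is needed: bond orders are Wiberg bond orders in the IAO basis and charges are IAO charges, at B3LYP-D3(BJ)/def2-SVP on the data set's geometries. On the two heavy-atom bonds, C3-O7 has made 72% of its change in bond order at the transition state, and C8-C4 has made 67% of its change in bond order. On the two bonds to H9, C9-H9 has made 38% of its change in bond order, and C4-H9 has made 28% of its change in bond order. How does the ether bond stand against the new bond to hydrogen? C3-O7 is further along than C4-H9 at the transition state. And the carbon-carbon bond against the old bond to hydrogen? At the transition state, C9-H9 is less advanced than C8-C4. Do the two heavy-atom bonds differ from one another? By the calculation, at the transition state, C3-O7 and C8-C4 are about equally far along. Have the two nascent double bonds responded? The calculation finds a bond order of 1.38 for C9-C3 at the transition state and a bond order of 1.54 for O7-C8. How even is the whole change? The calculation gives a synchronicity of 0.76 at the transition state, and on average the four forming and breaking bonds stand at 51% of their change in bond order at the transition state. Which side does the structure look like? By the calculation, the saddle point is central.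

Does charge pile up on the carbon that receives H9? The calculation gives C4 with a charge of -0.03 e in the reactant as the data set optimised it and then C4 with a charge of -0.15 e at the transition state.

Only now the energies, and a convention is needed for them: what follows is electronic energy at B97-D3/def2-mSVP in the gas phase wherever nothing else is named, with each barrier counted from the reactant as the data set optimised it. The energies at B97-D3/def2-mSVP are those of the data set of Grambow, Pattanaik and Green; the set checked that the motion of the imaginary mode fits the bonds that change and reports no path followed down from the saddle point; bond orders, charges and any energy named at B3LYP-D3(BJ)/def2-SVP are ours, on the data set's geometries. How high is the climb with three bonds breaking? The calculation gives a barrier of 82.9 kcal/mol in electronic energy at B97-D3/def2-mSVP in the gas phase (above the reactant as the data set optimised it). How do the two sides compare? The calculation gives a reaction energy of 29.3 kcal/mol in electronic energy at B97-D3/def2-mSVP in the gas phase (between the two sides as the data set optimised them). What remains for the way back? The calculation gives a 53.6 kcal/mol reverse barrier in electronic energy at B97-D3/def2-mSVP in the gas phase (above the products as the data set optimised them together, as one complex).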